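How far along its path does the saddle point of this step lie, how does that position go with the reaction energy, and where does the step stand among its like?

Begin at the reactant end of the path, before any bond has started to change. The reaction as drawn is `CC(C)/[CH:8]=[S+:9]/[O-:3].C[C:6](C1CC1)=[CH2:7]>>CC(C)[C@@H:8]1[S:9][O:3][CH2:7][C@@:6]1(C)C1CC1`. The step drawn here, read from left to right, is a 1,3-dipolar cycloaddition of a sulfine (a thiocarbonyl oxide) to an alkene.

The sulfine is `CC(C)/[CH:8]=[S+:9]/[O-:3]`. Its chain of three reacting atoms runs C8, S9, O3. C8 is joined to S9 by a double bond, S9 carries a formal positive charge, and O3, bound to S9 by a single bond, carries a formal negative charge. C8 bears one hydrogen and an isopropyl group. The alkene is `C[C:6](C1CC1)=[CH2:7]`. Its double bond joins C6 and C7. C7 is a methylene end with two hydrogens. C6 bears no hydrogen: it carries a methyl group and a cyclopropyl group, whose ring holds three carbons. As drawn, then, one end of the alkene bears two substituents and the other bears none.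

Two bonds form in this step. C8-C6 is a new bond between the carbon end of the sulfine and the substituted end of the alkene. O3-C7 is a new bond between the oxygen end of the sulfine and the methylene end of the alkene. No bond breaks as drawn. C8-S9 drops to a single bond, and C6-C7 drops to a single bond. S9-O3 is drawn single on both sides of the arrow.

The product is `CC(C)[C@@H:8]1[S:9][O:3][CH2:7][C@@:6]1(C)C1CC1`, which carries no formal charge. Its ring has five atoms in the sequence C8, S9, O3, C7, C6, closed by the bond from C6 back to C8. In that ring C8 still bears its hydrogen and the isopropyl group, while C6 bears the methyl and cyclopropyl groups, with the cyclopropyl ring intact. C7 remains a methylene group, now bound to O3. At the saddle point the reacting atoms C8, S9, O3, C7 and C6 form a ring of five atoms, and the shape is endo.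

How far a bond has come means the share that it has made of its change in Wiberg bond order between the path's two ends; energies are electronic, at B3LYP-D3(BJ)/def2-SVP, in the gas phase, counted from the complex of the two partners. The barrier comes to 17.4 kcal/mol, the reaction energy to -31.3 kcal/mol. The saddle point in numbers: C8-C6 2.26 Å (bond order 0.37) and O3-C7 2.07 Å (bond order 0.38). On the mean the two forming bonds have come 38% of their way at the saddle point; the 299 steps of its class computed alike show a median of 37%, eight of ten between 33% and 39%: this step lies at the upper edge of that span, within a point of its end. Up to a reaction energy of -30.6 kcal/mol, their median, these steps make up the more downhill half, with saddle points at a median of 36%; the other half at 38%: in this class the bonds have come less far at the saddle points of the more downhill steps; this step is of the more downhill half. Beside two other classes computed alike, from the most downhill on, each with its median reaction energy and the median of how far the bonds have come at its saddle points: 3,848 steps of the kind a Diels-Alder reaction: -34.9 kcal/mol, 35%; this step's own class, 299 steps: -30.6 kcal/mol, 37%; 284 steps of the kind a four-electron ring opening of a 1-azetine: -6.2 kcal/mol, 46%. A next step of this step's class has 4 points to allow for around the class's median: eight of ten or more of its steps keep within that; less far the more downhill that next step is. The def2-SVP basis is too small for the bonds of oxidised sulfur. On the same geometries the more reliable ωB97M-V/def2-TZVP gives this step a barrier of 26.6 kcal/mol and a reaction energy of -26.0 kcal/mol. At ωB97M-V/def2-TZVP the median reaction energy for this step's class would be about -27 kcal/mol in place of -30.6 kcal/mol.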